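I start at the reactant end, with two separate molecules and every bond as drawn. The step is `COC(=O)[CH:2]=[N+:7]=[N-:1].C[CH:8]=[S:3]>>COC(=O)[C@@H:2]1[N:7]=[N:1][C@H:8](C)[S:3]1`. The step drawn here, read from left to right, is a 1,3-dipolar cycloaddition of a diazo compound to a thiocarbonyl group.

I read the left side. One molecule is `COC(=O)[CH:2]=[N+:7]=[N-:1]`. C2 carries one hydrogen and the ester group, and it is double-bonded to N7. N7 carries the formal plus charge. N1 carries the formal minus charge at the end of the chain. The other molecule is `C[CH:8]=[S:3]`. C8 carries a methyl group and one hydrogen, and it is double-bonded to S3.

Now the right side: `COC(=O)[C@@H:2]1[N:7]=[N:1][C@H:8](C)[S:3]1`. I trace its ring: C2, N7, N1, C8, S3, and back to C2. That ring holds five atoms. Two bonds form: C2-S3 and N1-C8. C2-N7 drops to a single bond. S3-C8 drops to a single bond. The ester group stays on C2 and the methyl group stays on C8. Each new bond joins an end of one molecule to an end of the other. That is all the drawing tells me. The rest has to come from the path, and I take it in order.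

I fix my terms now. The level is B3LYP-D3(BJ)/def2-SVP in the gas phase and the energies are given in electronic energy, unless something else is named; a barrier is counted from the complex of the two partners. By bond order is meant the Wiberg bond order in the IAO basis, by charge the IAO charge.

I watch four atoms: C2 and S3 in one pair, N1 and C8 in the other. At 2% of the stretch of the path in which the bonds change the electronic energy at B3LYP-D3(BJ)/def2-SVP in the gas phase is 3.7 kcal/mol above the complex of the two partners, with C2-S3 at 2.85 Å (bond order 0.06), N1-C8 at 2.67 Å (0.06).

I stay with C2-S3 and N1-C8. Where on this stretch does the transition state lie? The transition state lies at 46% of the stretch of the path in which the bonds change.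

How high is that transition state? The calculation finds a barrier in electronic energy above the complex of the two partners at B3LYP-D3(BJ)/def2-SVP in the gas phase that comes to 11.0 kcal/mol. Beside it stands a barrier in electronic energy above the complex of the two partners at ωB97M-V/def2-TZVP//B3LYP-D3(BJ)/def2-SVP in the gas phase that comes to 12.9 kcal/mol.

How much of the change in the two forming bonds has happened at that point? The two forming bonds have made 35% of their change in bond order at the transition state, on average: by that measure (under 40% early, over 60% late) it is early; where it lies on the way, in per cent of the stretch, is another measure. Which of N1-C8 and C2-S3 has come further there? At the transition state, N1-C8 and C2-S3 are about equally far along. And across the whole path, do the two bonds change together or one after the other? Along the path N1-C8 and C2-S3 change together. Along the path the bonds change in one stage. At what place on the stretch is each new bond half changed? C2-S3 is half changed at 57% of the stretch of the path in which the bonds change, and N1-C8 is half changed at 57% of that stretch.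

I commit to that and go on past the transition state. What do C2-S3 and N1-C8 look like near the close of the stretch? At 99% of the stretch of the path in which the bonds change the electronic energy at B3LYP-D3(BJ)/def2-SVP in the gas phase is 14.8 kcal/mol below the complex of the two partners, with C2-S3 at 1.96 Å (bond order 0.89), N1-C8 at 1.53 Å (0.96). At 99% of that stretch the path is not yet at its end: the energy there lies 3.4 kcal/mol above the minimum at the product end of the path. The step comes out with a -18.2 kcal/mol reaction energy in electronic energy between the minima at the two ends of the path at B3LYP-D3(BJ)/def2-SVP in the gas phase. With the geometries unchanged, a better level, ωB97M-V/def2-TZVP, gives this step a reaction energy of -25.2 kcal/mol.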